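Student: In `C[C:4](C)([CH:9]=O)[C:5](C)(N)[CH3:1]>>C[C:4](C)=[C:5](C)N.O=[CH:9][CH3:1]`, which atoms take part when C1-C9 has to be made and C5-C1 and C4-C9 have to be broken?

Tutor: In this step a carbon-carbon bond forms, two carbon-carbon bonds break and a carbon-carbon single bond becomes a double bond; the steps of its class, steps that start from one molecule, taken from two public data sets and computed anew, all share this pattern of bonds between the same elements. Membership goes by the changing bonds and by which of them share an atom, not by what else the molecule bears; the largest member has 10 non-hydrogen atoms.

The reactant `C[C:4](C)([CH:9]=O)[C:5](C)(N)[CH3:1]` is an open-chain amino aldehyde. Its backbone runs from the aldehyde carbon C9 through C4 to C5. C9 carries the carbonyl oxygen and a hydrogen. C4 is a quaternary carbon: it bears two methyl groups, C9 and C5. C5 is quaternary as well: it bears C4, the amino group, an unlabelled methyl group and the methyl carbon C1. The four reacting atoms are therefore C1, C5, C4 and C9. C5-C1 breaks and C4-C9 breaks, and C1-C9 forms in the same step. At the saddle point, C1, C5, C4 and C9 form a ring of four atoms. Two molecules come out. In acetaldehyde, `[CH3:1][CH:9]=O`, the new C1-C9 bond joins the methyl carbon C1 to the carbonyl carbon C9. In the enamine `C[C:4](C)=[C:5](C)N`, C5-C4 rises to a double bond; C4 now bears its two methyl groups, and C5 bears its methyl group and the amino group.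

In this class one molecule passes through the saddle point; level, geometries and harmonic frequencies: B3LYP-D3(BJ)/def2-SVP, gas phase; both barriers count from the minimum at the reactant end of the path. Zero-point energy is what a molecule's vibrations keep at absolute zero; a barrier takes in its change from starting point to saddle point. This step's barrier: 59.3 kcal/mol in electronic energy, 56.8 kcal/mol with zero-point energy; the correction is -2.5 kcal/mol. -2.8 kcal/mol is the median correction over 406 of the class's steps, and -3.8 kcal/mol to -2.0 kcal/mol holds four in five of them; the step told here lies inside that range. An estimate for a further step of the class: its electronic barrier with 2.8 kcal/mol taken off, give or take 1.0 kcal/mol; at least four counted steps in five bear that out. Here: 59.3 kcal/mol less 2.8 kcal/mol leaves 56.5 kcal/mol, against 56.8 kcal/mol computed: 0.3 kcal/mol apart, inside the margin.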